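Which bonds are made and broken in `FC(F)[C:9]1=[CH:4][C@@H:6]2[CH:7]=[CH:5][C@H:3]1[CH2:2][CH2:11]2>>FC(F)[c:9]1[cH:4][cH:6][cH:7][cH:5][cH:3]1.[CH2:2]=[CH2:11]`?

As drawn, from left to right, this step is a retro-Diels-Alder loss of an alkene from a bicyclooctadiene to an arene. No bond has to form, and two have to break: C6-C11 and C3-C2. The reactant is a bicyclic diene whose bridgehead carbons, C3 and C6, each bear one hydrogen and are joined by three two-carbon bridges. One bridge holds the double bond C4-C9, with C9 bonded to C3 and C4 bonded to C6. A second bridge holds the double bond C5-C7, with C5 bonded to C3 and C7 bonded to C6. The third bridge is the pair of methylene carbons, with C2 bonded to C3 and C11 bonded to C6. The difluoromethyl group stands on C9, while C4, C5 and C7 each carry one hydrogen. The two unsaturated bridges and the bridgeheads make up a six-membered ring of C3, C9, C4, C6, C7 and C5. The methylene carbons leave as ethene, in which C2-C11 rises to a double bond. The six-membered ring becomes the benzene ring of difluoromethylbenzene, in which C6-C4, C6-C7, C9-C3 and C3-C5 gain double-bond character.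

Every barrier is taken from the reactant at its lowest located minimum; one level serves throughout, B3LYP-D3(BJ)/def2-SVP, and the energies are electronic; the geometries are those optimised in the gas phase, and a solvent model enters by single-point energies on them. The barrier of this step is 29.3 kcal/mol in the gas phase, 29.0 kcal/mol in a conductor-like polarizable continuum model of toluene: the change of medium shifts the barrier by -0.3 kcal/mol. In the class as counted, 158 steps, the barrier shifts by a median of -0.4 kcal/mol, in eight of ten steps by -0.6 kcal/mol to -0.1 kcal/mol; this step belongs to those counted and lies within that span. As for a further step of this class, the barrier in the gas phase less 0.4 kcal/mol serves as the estimate of the one in the conductor-like model of toluene; the margin on that is 0.3 kcal/mol, the farthest that the span runs from its median; the margin is on the shift alone, not on how true the continuum model is; the margin of this class is larger than half of its median shift (0.3 kcal/mol against 0.4 kcal/mol): in eight of ten counted steps the barrier shifts the same way, by -0.6 kcal/mol at one end and -0.1 kcal/mol at the other. With this step's own numbers the rule reads 29.3 kcal/mol less 0.4 kcal/mol, or 28.9 kcal/mol; the barrier computed in the conductor-like model of toluene is 29.0 kcal/mol; the two lie 0.1 kcal/mol apart, inside the margin; without the 0.4 kcal/mol of the rule the gap is 0.3 kcal/mol.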